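Start with the open chain `N[C:6](N)=[CH:7][CH:2]=[CH2:3]`. C6 carries two amino groups and is double-bonded to C7; C7 is joined by a single bond to C2, and C2 is double-bonded to the methylene end C3. The two chain ends, C6 and C3, are the atoms that have to meet.

What must change to reach `N[C:6]1(N)[CH2:3][CH:2]=[CH:7]1`? Between the chain ends the new bond C6-C3 forms, so a ring of four carbon atoms closes. C6-C7 drops to a single bond. C7-C2 rises to a double bond. C2-C3 drops to a single bond. As drawn, nothing is cleaved, and C6 ends up with four single bonds, two of them to nitrogen.

What would one expect from the structures alone? The forecaster took the step for a thermal ring closure of a diene and reasoned that the unsubstituted case should already face a high barrier, since the small ring should lie above the open chain. The amino groups on C6 were expected to stabilise the open form, yet also to keep interacting with C6 as it twists, so the forecaster expected them to bring the barrier moderately beneath that of the parent diene. Because the product should still lie above the reactant, the forecaster expected a late transition state, with the chain ends somewhat closer to each other than in the parent system.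

How close are the chain ends at the saddle point? All that follows is what B3LYP-D3(BJ)/def2-SVP in the gas phase gives. The reacting atoms form a ring of four, and the geometry shows a C6-C3 distance of 2.20 Å at the transition state, to be set beside a C6-C3 distance of 1.59 Å at the product end of the path. On this distance, the blind forecast of 2.12 Å for C6-C3 at the transition state came out 0.08 Å too short, which counts as a hit.

How much of the new bond is there? By bond order, C6-C3 has come 47% of the way from its reactant to its product Wiberg bond order. The chain bonds can be asked the same question: the calculation finds a Wiberg bond order (IAO basis) of 1.17 for C6-C7 and a Wiberg bond order (IAO basis) of 1.66 for C7-C2. As for the place on the path, this is a central transition state, and the path runs in one stage.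

Does charge move between the ends on the way? For C6 the analysis gives an IAO charge of 0.25 e on C6 at the reactant end of the path and an IAO charge of 0.26 e on C6 at the transition state. For C3 it gives an IAO charge of -0.36 e on C3 at the reactant end of the path and an IAO charge of -0.39 e on C3 at the transition state.

Where does the step end, and what does it cost? This level gives a reaction energy of 22.6 kcal/mol in electronic energy between the minima at the two ends of the path. The climb to the saddle point comes out as a barrier of 48.5 kcal/mol in electronic energy. On that height, the forecast of 38.0 kcal/mol for the barrier in electronic energy came out 10.5 kcal/mol too low.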